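`C[C:3]1=[C:7](c2ncco2)[CH2:9][C:6](=[O:8])[CH2:5]1>>C[C:3]([C:7](c1ncco1)=[CH2:9])=[CH2:5].[C-:6]#[O+:8]`

`C[C:3]1=[C:7](c2ccc(C#N)cc2)[CH2:9][C:6](=[O:8])[CH2:5]1>>C[C:3]([C:7](c1ccc(C#N)cc1)=[CH2:9])=[CH2:5].[C-:6]#[O+:8]`

Read from left to right, both reactions drawn here are of one class: each is a cheletropic loss of carbon monoxide from a cyclic ketone to a diene.

The single change between the two structures is the group on C7: an oxazol-2-yl ring in the oxazol-2-yl member, a 4-cyanophenyl ring in the 4-cyanophenyl member. Each reactant is a five-membered cyclic ketone with one double bond in the ring. Going round that ring, the carbonyl carbon C6, which bears O8, is flanked by the methylene carbons C5 and C9; C5 is joined to C3, C9 to C7, and the ring double bond joins C3 and C7. C3 carries a methyl group. In both members C9-C6 and C5-C6 break, and no bond forms between atoms that are apart in the reactant. C6 and O8 depart as carbon monoxide, and C6-O8 rises to a triple bond. In the remaining carbon chain, C7-C3 drops to a single bond, C9-C7 rises to a double bond and C3-C5 rises to a double bond. The varied group stays bonded to C7, an atom that keeps all its neighbours and stands next to C9, which loses its bond to C6. In the oxazol-2-yl member, C7 is attached to the ring carbon between the ring nitrogen and the ring oxygen; in the 4-cyanophenyl member, the cyano group stands para to C7 on the benzene ring. The products of each reaction are carbon monoxide and a diene running from the methylene end C9 through C7 and C3 to the methylene end C5, with the methyl group on C3 and the varied group on C7.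

Each structure is the one optimised at B3LYP-D3(BJ)/def2-SVP, whatever the level of its energy; two barriers that lie 1.0 kcal/mol or less apart count as too close to call; both members' barriers are counted from the reactant at its lowest located minimum; all barriers here are electronic energies in the gas phase. At B3LYP-D3(BJ)/def2-SVP the barrier is 56.8 kcal/mol for the oxazol-2-yl member and 55.8 kcal/mol for the 4-cyanophenyl member; with 1.0 kcal/mol between the two, the barriers are too close to call. For the oxazol-2-yl member the barrier at ωB97M-V/def2-TZVP is 58.6 kcal/mol, for the 4-cyanophenyl member it is 57.3 kcal/mol, a gap of 1.3 kcal/mol with the 4-cyanophenyl member as the lower. The change from B3LYP-D3(BJ)/def2-SVP to ωB97M-V/def2-TZVP moves the oxazol-2-yl member's barrier by +1.8 kcal/mol and the 4-cyanophenyl member's by +1.5 kcal/mol: the gap (the 4-cyanophenyl member's barrier less the oxazol-2-yl member's) goes from -1.0 kcal/mol to -1.3 kcal/mol and so moves by 0.3 kcal/mol. With 320 pairs of 264 reactions of this class counted, by size, the median move is 2.5 kcal/mol for a barrier and 0.4 kcal/mol for a gap, and eight gaps of ten move by 0.8 kcal/mol or less; the order that is called at B3LYP-D3(BJ)/def2-SVP, in 131 pairs, stands at ωB97M-V/def2-TZVP in 107, is turned round in none and is too close to call in 24; this pair is one of those counted. As for a further pair of this class, what the gap is at B3LYP-D3(BJ)/def2-SVP serves as the estimate at ωB97M-V/def2-TZVP, and 0.8 kcal/mol is what eight of ten keep within; a barrier by itself moves by 2.5 kcal/mol in the median, at least twice as far as a gap (0.4 kcal/mol); how true either level is lies outside these numbers. The gap of this pair moves by 0.3 kcal/mol, which lies within the 0.8 kcal/mol of eight in ten; and an order that cannot be called at B3LYP-D3(BJ)/def2-SVP is called at ωB97M-V/def2-TZVP: the lower barrier is the 4-cyanophenyl member's.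

How often such an estimate holds was counted on some computed cases of the class; for further cases it may hold less often.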